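At what separation of the two carbons that join does the step `C[C:6]#[N+:7][N-:5][C:2](C(F)F)=[CH2:3]>>C[C:6]1=[N:7][N:5]=[C:2](C(F)F)[CH2:3]1` reach its saddle point? As drawn, from left to right, this step is a 1,5-electrocyclisation of an N-vinyl nitrile imine. In the open-chain reactant, a methyl group sits on C6, which is triply bonded to the formally positive N7. N7 is bonded to the formally negative N5, and N5 to C2. C2 bears the difluoromethyl group and a double bond to the methylene end, C3. The product `CC1=NN=C(C(F)F)C1` is a five-membered ring that holds both nitrogens.

As drawn, C6-C3 forms and nothing breaks. In the same step, N5-C2 rises to a double bond, C2-C3 drops to a single bond, and C6-N7 goes from a triple to a double bond. Throughout, bond orders are Wiberg bond orders in the IAO basis and charges are IAO charges, at B3LYP-D3(BJ)/def2-SVP. Three questions are open. How far apart are C6 and C3 at the saddle point, and how much of their bond exists there? What has happened to the bonds along the chain? Does charge move onto or off either joining carbon on the way up?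

At the saddle point, the calculation places the two carbons at a C6-C3 distance of 2.42 Å at the transition state, against a C6-C3 distance of 1.51 Å at the product end of the path. The same structure carries a C6-C3 bond order of 0.34 at the transition state. Measured along the bond order, C6-C3 has covered 27% of the way to its product bond order. Along the chain, the optimised structure has an N5-C2 bond order of 1.35 and a C2-C3 bond order of 1.51. The two nitrogen bonds of the chain complete the picture, with a C6-N7 bond order of 2.09 and an N5-N7 bond order of 1.31. For the joining carbons, the computed charges present C6 with a charge of 0.03 e at the reactant end of the path, then C6 with a charge of 0.09 e at the transition state. The methylene end presents C3 with a charge of -0.36 e at the reactant end of the path, then C3 with a charge of -0.37 e at the transition state. The saddle point is early. Between the two minima, the path has a single stage.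

How high is the climb, and where does the step end? Here, energies are given in electronic energy at ωB97M-V/def2-TZVP//B3LYP-D3(BJ)/def2-SVP in the gas phase, unless something else is named, and a barrier is counted from the minimum at the reactant end of the path. The calculation gives a barrier of 15.5 kcal/mol in electronic energy above the minimum at the reactant end of the path at ωB97M-V/def2-TZVP//B3LYP-D3(BJ)/def2-SVP in the gas phase. The step closes with a -49.6 kcal/mol reaction energy in electronic energy between the minima at the two ends of the path at ωB97M-V/def2-TZVP//B3LYP-D3(BJ)/def2-SVP in the gas phase.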